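Read as drawn, the two partners are `N#C[C:4]#[N+:1][O-:5]` and `COC(=O)[C:9]1=[CH:3]CCC1=O`. In the first, C4 carries a cyano group and is joined to N1, which bears the formal positive charge; O5 at the end of the chain bears the negative one. In the second, C9 and C3 share a double bond inside a five-membered carbon ring. C9 holds the methyl ester group and sits next to the ring ketone, while C3 holds a hydrogen and a methylene neighbour. The product `COC(=O)[C@:9]12C(=O)CC[C@H:3]1[O:5][N:1]=[C:4]2C#N` has two new bonds: C4-C9 forms and O5-C3 forms, so a second five-membered ring is fused onto the carbocycle. C9-C3 drops to a single bond, and C4-N1 drops from a triple to a double bond. C9 becomes a carbon with four carbon neighbours.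

From the structures alone, the forecaster reasoned that the cyano group would make the three-atom partner reactive and compact. It reasoned that the oxygen end should seek the carbon beta to the two carbonyl groups. The forecaster judged that both partners would be poor in electrons, so that their orbitals should pair imperfectly. It expected an added cost from building a fully substituted carbon beside a ketone, and it therefore expected a climb that would be neither negligible nor prohibitive. For the reaction energy the forecaster thought that two sigma bonds would replace two pi bonds. It expected that release to be tempered by the new bicyclic frame and by the lost conjugation of ester and ketone with the alkene.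

A convention is needed for the energies: what follows is electronic energy at ωB97M-V/def2-TZVP on geometries from B3LYP-D3(BJ)/def2-SVP in the gas phase wherever nothing else is named, with each barrier counted from the separated molecules. At the five-membered saddle point, where a carbonyl group lies s-cis to the reacting C9-C3 double bond, the calculation finds a barrier of 11.9 kcal/mol in electronic energy above the separated molecules at ωB97M-V/def2-TZVP//B3LYP-D3(BJ)/def2-SVP in the gas phase. On the height of that climb, the blind forecast of 11.0 kcal/mol for the barrier in electronic energy above the separated molecules at ωB97M-V/def2-TZVP//B3LYP-D3(BJ)/def2-SVP in the gas phase was 0.9 kcal/mol too low, which counts as a hit. The product side comes with a reaction energy of -47.5 kcal/mol in electronic energy between the separate, relaxed molecules of the two sides at ωB97M-V/def2-TZVP//B3LYP-D3(BJ)/def2-SVP in the gas phase. The blind forecast of -42.0 kcal/mol for the reaction energy in electronic energy between the separate, relaxed molecules of the two sides at ωB97M-V/def2-TZVP//B3LYP-D3(BJ)/def2-SVP in the gas phase was 5.5 kcal/mol too high.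

The same saddle point carries other numbers when only the level is exchanged: keeping the structures of the saddle point and of the minima on both sides as B3LYP-D3(BJ)/def2-SVP gave them, the barrier in electronic energy above the separated molecules in the gas phase is 8.4 kcal/mol at B3LYP-D3(BJ)/def2-SVP, 16.1 kcal/mol at B3LYP/6-31G(d), 6.8 kcal/mol at B3LYP-D3(BJ)/6-31G(d), 11.7 kcal/mol at M06-2X/6-31G(d) and 11.9 kcal/mol at ωB97M-V/def2-TZVP. Against the level of the geometries, in electronic energy in the gas phase, the change from B3LYP-D3(BJ)/def2-SVP to B3LYP/6-31G(d)//B3LYP-D3(BJ)/def2-SVP raises the barrier, counted from the separated molecules, by 7.7 kcal/mol. With the dispersion-corrected variant in that basis, in electronic energy in the gas phase, the change from B3LYP-D3(BJ)/def2-SVP to B3LYP-D3(BJ)/6-31G(d)//B3LYP-D3(BJ)/def2-SVP lowers the barrier, counted from the separated molecules, by 1.5 kcal/mol. For the remaining functional, in electronic energy in the gas phase, the change from B3LYP-D3(BJ)/def2-SVP to M06-2X/6-31G(d)//B3LYP-D3(BJ)/def2-SVP raises the barrier, counted from the separated molecules, by 3.3 kcal/mol.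

The medium comes next. For acetonitrile, going from the gas phase to a conductor-like polarizable continuum model of acetonitrile at B3LYP-D3(BJ)/def2-SVP, in electronic energy, raises the barrier, counted from the separated molecules, by 1.7 kcal/mol, and going from the gas phase to the SMD (solvation model based on density) continuum model of acetonitrile at B3LYP-D3(BJ)/def2-SVP, in electronic energy, raises the barrier, counted from the separated molecules, by 1.9 kcal/mol. For toluene, going from the gas phase to a conductor-like polarizable continuum model of toluene at B3LYP-D3(BJ)/def2-SVP, in electronic energy, moves the barrier, counted from the separated molecules, by 0.9 kcal/mol, which counts as about the same. In the other description of toluene, going from the gas phase to the SMD (solvation model based on density) continuum model of toluene at B3LYP-D3(BJ)/def2-SVP, in electronic energy, raises the barrier, counted from the separated molecules, by 2.4 kcal/mol.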